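`CCO[C:3]1=[CH:4][C:6](=O)[C@H:9]1C#N`

The four-membered ring of the reactant holds C3, C4, C6 and C9. C3 carries the ethoxy group and is joined to C4 by the ring double bond. C4 bears one hydrogen, and C6 is the carbonyl carbon. C9 bears the cyano group and one hydrogen, and it is bonded to both C3 and C6. The step as drawn is `CCO[C:3]1=[CH:4][C:6](=O)[C@H:9]1C#N>>CCO/[C:3]([CH:4]=[C:6]=O)=[CH:9]/C#N`. Reading the two sides against each other, C6-C9 breaks, so the ring opens. C6-C4 rises to a double bond, and C6 then stands between two double bonds, one to C4 and one to oxygen. C3-C9 rises to a double bond, and C4-C3 drops to a single bond. The ethoxy group and the cyano group then stand on the two carbons of the C3-C9 double bond.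

The step drawn here, read from left to right, is an electrocyclic ring opening of a cyclobutenone to a vinylketene.

How high is the saddle point of this step above the closed ring? How far does that number differ from level to level? Does the sign of the reaction energy stay the same across the levels? The saddle point and the minima on both sides were optimised at B3LYP-D3(BJ)/def2-SVP in the gas phase, and each further level named below is a single point on those geometries. Energies are given in electronic energy at B3LYP-D3(BJ)/def2-SVP in the gas phase, unless something else is named, and a barrier is counted from the minimum at the reactant end of the path. For the opening of the ring, the calculation finds a barrier in electronic energy above the minimum at the reactant end of the path at B3LYP-D3(BJ)/def2-SVP in the gas phase that comes to 18.4 kcal/mol. The first single point yields a barrier in electronic energy above the minimum at the reactant end of the path at B3LYP/def2-SVP//B3LYP-D3(BJ)/def2-SVP in the gas phase that comes to 19.3 kcal/mol. Keeping the basis set of the geometry, the next single point yields a barrier in electronic energy above the minimum at the reactant end of the path at PBE0-D3(BJ)/def2-SVP//B3LYP-D3(BJ)/def2-SVP in the gas phase that comes to 21.6 kcal/mol. Two further single points use a different basis set. One of them comes out with a barrier in electronic energy above the minimum at the reactant end of the path at M06-2X/def2-TZVP//B3LYP-D3(BJ)/def2-SVP in the gas phase that comes to 20.7 kcal/mol. The other comes out with a barrier in electronic energy above the minimum at the reactant end of the path at ωB97X-D/def2-TZVP//B3LYP-D3(BJ)/def2-SVP in the gas phase that comes to 21.9 kcal/mol.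

Now the two ends of the path. Between the minima of `CCOC1=CC(=O)[C@H]1C#N` and `CCO/C(C=C=O)=C/C#N`, the calculation places a reaction energy of -1.9 kcal/mol in electronic energy between the minima at the two ends of the path at B3LYP-D3(BJ)/def2-SVP in the gas phase. The first single point carries a reaction energy of -0.9 kcal/mol in electronic energy between the minima at the two ends of the path at B3LYP/def2-SVP//B3LYP-D3(BJ)/def2-SVP in the gas phase. The next one, in the basis set of the geometry, carries a reaction energy of 3.1 kcal/mol in electronic energy between the minima at the two ends of the path at PBE0-D3(BJ)/def2-SVP//B3LYP-D3(BJ)/def2-SVP in the gas phase. The two remaining single points carry a reaction energy of -1.1 kcal/mol in electronic energy between the minima at the two ends of the path at M06-2X/def2-TZVP//B3LYP-D3(BJ)/def2-SVP in the gas phase and a reaction energy of 1.6 kcal/mol in electronic energy between the minima at the two ends of the path at ωB97X-D/def2-TZVP//B3LYP-D3(BJ)/def2-SVP in the gas phase.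

How far does each barrier stand from the figure at the geometry's own level? The dispersion term comes up for inspection in the same order of levels: at B3LYP-D3(BJ)/def2-SVP, in electronic energy, the D3(BJ) dispersion term moves the barrier, counted from the minimum at the reactant end of the path, by 0.9 kcal/mol, which counts as about the same. For the next level in that order, going from B3LYP-D3(BJ)/def2-SVP to PBE0-D3(BJ)/def2-SVP//B3LYP-D3(BJ)/def2-SVP, in electronic energy in the gas phase, raises the barrier, counted from the minimum at the reactant end of the path, by 3.3 kcal/mol. Turning to the other basis set, going from B3LYP-D3(BJ)/def2-SVP to M06-2X/def2-TZVP//B3LYP-D3(BJ)/def2-SVP, in electronic energy in the gas phase, raises the barrier, counted from the minimum at the reactant end of the path, by 2.4 kcal/mol. Finally, going from B3LYP-D3(BJ)/def2-SVP to ωB97X-D/def2-TZVP//B3LYP-D3(BJ)/def2-SVP, in electronic energy in the gas phase, raises the barrier, counted from the minimum at the reactant end of the path, by 3.6 kcal/mol.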